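All the forecaster had was the drawing, the bonds that change, the level and the medium; it could see no energy, no length and no charge. The drawing is `C[C:8]1=[C:5](c2ccc([N+](=O)[O-])cc2)[CH2:7]S[CH2:4]1>>C[c:8]1[c:5](-c2ccc([N+](=O)[O-])cc2)[cH:7]s[cH:4]1.[H][H]`. The step drawn here, read from left to right, is a loss of dihydrogen from a five-membered ring (a 1,4-elimination across the ring).

The reactant is a five-membered ring with one sulfur in it. C4 and C7 flank the sulfur, and each carries a hydrogen that leaves: H4 on C4, H7 on C7. C8 bears the methyl group and C5 bears the para-nitrophenyl group, and these two carbons share the double bond of the ring. The bond H7-H4 forms, and H7-C7 and C4-H4 break.

The forecaster pictured the two carbon-hydrogen bonds stretching together as the two hydrogens bond to each other. It judged that the methyl and para-nitrophenyl groups should shift the barrier only slightly. It thought that the stabilization gained on the way to the transition state would be limited because the sulfur would already provide some delocalization in the reactant, but that premise is mistaken: the sulfur there sits between the saturated carbons C4 and C7 and is not conjugated with the double bond. The forecaster reasoned that the step should be demanding because two strong carbon-hydrogen bonds would have to weaken at once. It expected the new bond between the hydrogens to be only partly made at the top of the climb. The forecaster inferred its figure for the barrier from these arguments. The forecaster expected both carbon-hydrogen bonds to be considerably stretched at the transition state and the two hydrogens to be well on the way to their final distance. Breaking and forming should both be advanced at that point, so the forecaster concluded that the transition state would be central.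

Now the energies: what follows is enthalpy at ωB97M-V/def2-TZVP on geometries from B3LYP-D3(BJ)/def2-SVP in the gas phase, with each barrier counted from the minimum at the reactant end of the path, wherever nothing else is named. Does the surrounding medium move the barrier? In the calculation, the barrier, counted from the reactant at its lowest located minimum, moves by 0.8 kcal/mol on the way from the gas phase into the SMD (solvation model based on density) continuum model of acetonitrile, at B3LYP-D3(BJ)/def2-SVP, in electronic energy: the two values count as about the same. Now the second medium. The barrier, counted from the reactant at its lowest located minimum, moves by 0.7 kcal/mol on the way from the gas phase into the SMD (solvation model based on density) continuum model of toluene, at B3LYP-D3(BJ)/def2-SVP, in electronic energy: the two values count as about the same. Next, the height of the climb itself. With the saddle point and the minima on both sides kept as optimised at B3LYP-D3(BJ)/def2-SVP, the barrier in enthalpy above the minimum at the reactant end of the path in the gas phase comes to 53.8 kcal/mol at B3LYP-D3(BJ)/def2-SVP, 60.3 kcal/mol at B3LYP/6-31G(d), 53.7 kcal/mol at PBE0-D3(BJ)/def2-SVP, 59.0 kcal/mol at ωB97X-D/def2-TZVP and 57.3 kcal/mol at ωB97M-V/def2-TZVP. The blind forecast of 44.0 kcal/mol for the barrier in enthalpy above the minimum at the reactant end of the path at ωB97M-V/def2-TZVP//B3LYP-D3(BJ)/def2-SVP in the gas phase was 13.3 kcal/mol too low. For the step overall, the calculation has a reaction energy of 9.5 kcal/mol between the minima at the two ends of the path, in enthalpy at ωB97M-V/def2-TZVP//B3LYP-D3(BJ)/def2-SVP in the gas phase.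

Now the saddle point, which carries a single imaginary frequency of 1514i cm-1. In that motion the two hydrogens do the moving. Of the stretching of the three forming and breaking bonds in the imaginary mode, H7-H4 makes up 49%. The carbon-hydrogen bonds share out the rest: of the stretching of the three forming and breaking bonds in the imaginary mode, H7-C7 makes up 25%, and of the stretching of the three forming and breaking bonds in the imaginary mode, C4-H4 makes up 26%.

The departing dihydrogen ends up with H7-H4 at 0.76 Å at the product end of the path. The optimised structure has H7-H4 at 1.03 Å at the transition state. The forecast of 1.02 Å for H7-H4 was 0.01 Å too short, which counts as a hit.

Carbon C4 starts out with C4-H4 at 1.11 Å at the reactant end of the path. The saddle point structure stretches this to C4-H4 at 1.55 Å at the transition state. The forecast of 1.48 Å for C4-H4 was 0.07 Å too short, which counts as a hit.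

The other side of the ring starts with H7-C7 at 1.10 Å at the reactant end of the path. For the pair of breaking bonds, H7-C7 at the transition state, 1.54 Å, and C4-H4, 1.55 Å, are about the same.

How far has the electron bookkeeping come? Charges are IAO charges and bond orders are Wiberg bond orders in the IAO basis, at B3LYP-D3(BJ)/def2-SVP. The hydrogen H7 shows a charge of 0.14 e on H7 at the reactant end of the path and a charge of 0.01 e on H7 at the transition state. Its carbon shows a charge of -0.31 e on C7 at the reactant end of the path and a charge of -0.27 e on C7 at the transition state. Among the three bonds that are drawn as forming or breaking, the calculation has an H7-H4 bond order of 0.45, beside an H7-C7 bond order of 0.45 and a C4-H4 bond order of 0.44. Inside the ring the saddle point has a C7-C5 bond order of 1.23, a C8-C4 bond order of 1.26 and a C5-C8 bond order of 1.50.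

Measured against the two ends of the path, H7-H4 has covered 45% of the way to its product bond order. On the carbon side, H7-C7 has covered 52% of the way to its product bond order, and C4-H4 has covered 53% of the way to its product bond order. The path has a single stage. On average the three forming and breaking bonds stand at 50% of their change in bond order at the transition state. The blind forecast that the transition state would be central holds: the saddle point is central.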